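How do I read this step from its structures, and what barrier does it have? Let us begin with the reaction as drawn: `CC(C)[CH:4]=[O+:9][BH-:5](C)C>>CC(C)[CH2:4][O:9][B:5](C)C`. On the left, in `C[BH-:5](C)[O+:9]=[CH:4]C(C)C`, C4 carries an isopropyl group and one hydrogen, and a double bond joins it to O9. O9 has a formal positive charge and a single bond to B5. B5 has a formal negative charge and carries two methyl groups and the hydrogen H5. The two formal charges stand on neighbouring atoms, and the molecule as a whole is neutral. The isopropyl group is branched at the carbon bonded to C4: that carbon holds two methyl groups and one hydrogen. As drawn, from left to right, this step is a hydride shift from boron to carbon in the Lewis adduct of a borane and a carbonyl compound. Now for the bonds that change. The atom that changes partner is H5. Through the bonds of the adduct, the way from H5 to C4 runs over B5 and O9. The bond B5-H5 breaks, and the new bond H5-C4 forms. C4-O9 drops to a single bond. Between B5 and O9 the drawing shows a single line on both sides of the arrow. The chain of C4, O9 and B5 stays connected, and the methyl groups on boron and the isopropyl group on carbon take no part in the bond changes as drawn. The product, `C[B:5](C)[O:9][CH2:4]C(C)C`, carries no formal charges: C4 now bears two hydrogens, and B5 has three neighbours, the two methyl groups and O9. On geometries from B3LYP-D3(BJ)/def2-SVP throughout: electronic energies in the gas phase, with barriers from the reactant at its lowest located minimum. The barrier of this step: 10.9 kcal/mol at M06-2X/def2-TZVP; 10.6 kcal/mol at ωB97M-V/def2-TZVP; the move, -0.3 kcal/mol. Among the 151 steps of its class computed alike the median move is 0.0 kcal/mol; between -0.3 kcal/mol and +0.3 kcal/mol lie eight of ten: this step lies at the lower edge of that span. A small median move, 0.0 kcal/mol: what counts on a next step of this class computed alike is the allowance, 0.3 kcal/mol around the barrier at M06-2X/def2-TZVP with the median added: it held in eight of ten or more of these steps. On this step itself 10.9 kcal/mol with the median added gives 10.9 kcal/mol, 0.3 kcal/mol from the 10.6 kcal/mol at ωB97M-V/def2-TZVP: within that allowance; taken as it is, the barrier at M06-2X/def2-TZVP misses that at ωB97M-V/def2-TZVP by 0.3 kcal/mol; this step is itself among the 151 steps counted.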